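`FC(F)(F)[C:1]([CH:9]=[CH2:8])=[O:7].C/[CH:6]=[CH:2]\c1ccco1`

Two bonds have to be made, C8-C6 and O7-C2, and the double bonds C1-O7, C8-C9 and C6-C2 each drop to a single bond, while C9-C1 rises to a double bond. The reaction as drawn is `FC(F)(F)[C:1]([CH:9]=[CH2:8])=[O:7].C/[CH:6]=[CH:2]\c1ccco1>>C[C@@H:6]1[CH2:8][CH:9]=[C:1](C(F)(F)F)[O:7][C@@H:2]1c1ccco1`. The step drawn here, read from left to right, is a hetero-Diels-Alder reaction of a heterodiene with an alkene.

The heterodiene is the chain O7, C1, C9, C8: O7 is the carbonyl oxygen, C1 is the carbonyl carbon and carries the trifluoromethyl group, and C8 is the methylene end of the vinyl group. The alkene is C6-C2, with a methyl group on C6 and a furan ring on C2. The new bond C8-C6 joins the methylene end to the carbon with the methyl group, and the new bond O7-C2 joins the carbonyl oxygen to the carbon with the furan ring. These two links close a six-membered ring of O7, C1, C9, C8, C6 and C2. In that ring C1 keeps the trifluoromethyl group, C6 keeps the methyl group and C2 keeps the furan ring, and the furan ring is drawn unchanged on both sides. The transition state is endo, with methyl as the reference group, and its reacting atoms form a ring of six atoms.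

The path is told through C8-C6 and O7-C2, and bond orders are Wiberg bond orders in the IAO basis. Unless the sentence names something else, read every energy as electronic energy at B3LYP-D3(BJ)/def2-SVP in the gas phase and every barrier as measured from the complex of the two partners. The path runs in one stage. Reading from the reactant end, the distances to watch are C8-C6 and O7-C2. At 2% of the stretch of the path in which the bonds change, the electronic energy at B3LYP-D3(BJ)/def2-SVP in the gas phase is 8.8 kcal/mol above the complex of the two partners, with C8-C6 at 2.49 Å (bond order 0.09), O7-C2 at 2.77 Å (0.03).

Where on this path does the transition state lie? The transition state lies at 33% of the stretch of the path in which the bonds change. How high is it? The calculation gives a barrier that comes to 19.0 kcal/mol above the complex of the two partners, in electronic energy at B3LYP-D3(BJ)/def2-SVP in the gas phase; beside it stands a barrier that comes to 25.1 kcal/mol above the complex of the two partners, in electronic energy at ωB97M-V/def2-TZVP//B3LYP-D3(BJ)/def2-SVP in the gas phase.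

Do C8-C6 and O7-C2 change together or one after the other? Along the path C8-C6 changes before O7-C2. And at the transition state, which of the two new bonds stands further along? C8-C6 is further along than O7-C2 at the transition state.

The next point again shows the pair C8-C6 and O7-C2. At 50% of the stretch of the path in which the bonds change, the electronic energy at B3LYP-D3(BJ)/def2-SVP in the gas phase is 16.4 kcal/mol above the complex of the two partners, with C8-C6 at 1.65 Å (bond order 0.83), O7-C2 at 2.39 Å (0.24). At 50% of that stretch the path is not yet at its end: the energy there lies 36.5 kcal/mol above the minimum at the product end of the path. The step has a reaction energy of -20.1 kcal/mol between the minima at the two ends of the path, in electronic energy at B3LYP-D3(BJ)/def2-SVP in the gas phase.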